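`CC(=O)[CH:5]=[N+:3]=[N-:1].C1COC([C:9]#[CH:4])O1`

What happens to the barrier and the transition state of this cycloaddition when the 1,3-dioxolan-2-yl group on C9 of the alkyne is exchanged for an oxazol-2-yl group?

The partner `CC(=O)[CH:5]=[N+:3]=[N-:1]` carries an acetyl group on C5, the carbon end of the diazo unit, and N1 is its terminal nitrogen. The alkyne is `[CH:4]#[C:9]C1OCCO1` in one member and `[CH:4]#[C:9]c1ncco1` in the other: in both, C4 bears a hydrogen and C9 bears the group that varies. The labelled reaction of the first member is `CC(=O)[CH:5]=[N+:3]=[N-:1].C1COC([C:9]#[CH:4])O1>>CC(=O)[C@@H:5]1[N:3]=[N:1][CH:4]=[C:9]1C1OCCO1`, and that of the second is `CC(=O)[CH:5]=[N+:3]=[N-:1].c1coc([C:9]#[CH:4])n1>>CC(=O)[C@H:5]1[N:3]=[N:1][CH:4]=[C:9]1c1ncco1`. Two bonds form, C5-C9 and N1-C4, so a ring of five atoms closes. The varied group thus stands on an atom that gains a bond. The 1,3-dioxolan-2-yl group joins C9 through a saturated ring carbon that bears two oxygens. The oxazol-2-yl group joins C9 through a carbon of an unsaturated ring, and that carbon lies between the ring oxygen and the ring nitrogen.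

The forecaster reasoned that the acetal carbon of the 1,3-dioxolan-2-yl group could not conjugate with the triple bond. The forecaster reasoned that the oxazol-2-yl ring would conjugate with it, and it thought this would lower the empty orbital of the alkyne. That conjugation should also spread out any charge or radical character at C9. The forecaster concluded that the oxazol-2-yl member would have the lower barrier, and it guessed the size of the gap as well.

The level is ωB97M-V/def2-TZVP//B3LYP-D3(BJ)/def2-SVP in the gas phase, the energies are given in electronic energy and a barrier is counted from the complex of the two partners, unless something else is named. The blind forecast that the oxazol-2-yl member would have the lower barrier does not hold: the barrier in electronic energy above the complex of the two partners at ωB97M-V/def2-TZVP//B3LYP-D3(BJ)/def2-SVP in the gas phase for the oxazol-2-yl member, 22.5 kcal/mol, is higher than that for the 1,3-dioxolan-2-yl member, 21.4 kcal/mol. On the size of the gap, the blind forecast of 2.5 kcal/mol for the gap by which the oxazol-2-yl member would lie below the other, both barriers taken in electronic energy above the complex of the two partners at ωB97M-V/def2-TZVP//B3LYP-D3(BJ)/def2-SVP in the gas phase, came out 3.6 kcal/mol too large. Set side by side, the barrier in electronic energy above the complex of the two partners at ωB97M-V/def2-TZVP//B3LYP-D3(BJ)/def2-SVP in the gas phase of the 1,3-dioxolan-2-yl member lies 1.1 kcal/mol below that of the oxazol-2-yl member.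

Now the transition states. The bond to ask about is C5-C9, on the carbon that carries the group, and then N1-C4. The calculation shows lengths of 2.21 Å for C5-C9 and 2.25 Å for N1-C4 at the transition state of the 1,3-dioxolan-2-yl member, and beside them stand lengths of 2.23 Å for C5-C9 and 2.22 Å for N1-C4 at the transition state of the oxazol-2-yl member. By bond order is meant the Wiberg bond order in the IAO basis, at B3LYP-D3(BJ)/def2-SVP. The two members are about the same in the C5-C9 distance, the mean share of their change in bond order that the two forming bonds have made and the synchronicity, all at the transition state. The transition state is early in both members.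

The step ends in the rings `CC(=O)[C@@H]1N=NC=C1C1OCCO1` and `CC(=O)[C@H]1N=NC=C1c1ncco1`, and here the reaction energy in electronic energy between the minima at the two ends of the path at ωB97M-V/def2-TZVP//B3LYP-D3(BJ)/def2-SVP in the gas phase for the oxazol-2-yl member, -46.6 kcal/mol, and that for the 1,3-dioxolan-2-yl member, -47.4 kcal/mol, are about the same.

The geometry step itself also comes to a barrier for the 1,3-dioxolan-2-yl member of 20.9 kcal/mol in electronic energy above the complex of the two partners at B3LYP-D3(BJ)/def2-SVP in the gas phase. Beside it stands a barrier for the oxazol-2-yl member of 20.8 kcal/mol in electronic energy above the complex of the two partners at B3LYP-D3(BJ)/def2-SVP in the gas phase.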